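What lay before the forecaster in this case was limited: the two structures, the bonds that change, the level of theory, the medium and the question asked. No computed energy, length, charge or orbital reached it. The drawn step is `FC(F)(F)[C:9]([CH:6]=[CH2:3])=[CH2:4].C[C:7](C)=[CH:2]C(=O)C(F)(F)F>>C[C:7]1(C)[CH2:4][C:9](C(F)(F)F)=[CH:6][CH2:3][C@H:2]1C(=O)C(F)(F)F`. The step drawn here, read from left to right, is a Diels-Alder reaction. Partner A is `[CH2:3]=[CH:6][C:9](=[CH2:4])C(F)(F)F`, which bears C3, C4, C6 and C9, and partner B is `C[C:7](C)=[CH:2]C(=O)C(F)(F)F`, which bears C2 and C7.

The drawing alone settles a good deal. C3 and C4 are the two methylene ends of partner A, and C9 carries a trifluoromethyl group. In partner B, C7 carries two methyl groups and no hydrogen, while C2 carries one hydrogen and a trifluoroacetyl group. The labels fix the pairing of the ends: C3-C2 forms and C4-C7 forms, and these two new bonds close a six-membered ring of C2, C3, C6, C9, C4 and C7. In that ring C6-C9 rises to a double bond, while C3-C6, C9-C4 and C2-C7 each drop to a single bond. The trifluoromethyl group stays on C9, the two methyl groups stay on C7, and C2 becomes a stereocentre in the product.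

From these structures the forecaster reasoned that the trifluoroacetyl group on C2 should activate partner B by lowering its empty orbital. It reasoned that the trifluoromethyl group on C9 should take electron density from partner A and make it a weaker nucleophile. The forecaster thought that the two methyl groups on C7 would hinder the approach of C4. It judged that these two penalties would outweigh the activation, and it expected a barrier raised on their account. The same methyl groups should keep C4-C7 long at the transition state, and C3-C2 should be the shorter of the two forming bonds. The forecaster concluded that the transition state would be early because both forming bonds would still be long.

The energies come next. What follows is electronic energy at ωB97M-V/def2-TZVP on geometries from B3LYP-D3(BJ)/def2-SVP in the gas phase, with each barrier counted from the separated molecules, wherever nothing else is named. The climb from the two partners to the transition state comes out as a barrier that comes to 19.2 kcal/mol above the separated molecules, in electronic energy at ωB97M-V/def2-TZVP//B3LYP-D3(BJ)/def2-SVP in the gas phase. The blind forecast of 22.0 kcal/mol for the barrier in electronic energy above the separated molecules at ωB97M-V/def2-TZVP//B3LYP-D3(BJ)/def2-SVP in the gas phase turned out 2.8 kcal/mol too high. The whole step ends at a reaction energy of -45.5 kcal/mol between the separate, relaxed molecules of the two sides, in electronic energy at ωB97M-V/def2-TZVP//B3LYP-D3(BJ)/def2-SVP in the gas phase.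

The frontier orbitals of the two partners offer a second view of the pair, before any geometry is considered. The gap from the HOMO of partner B to the LUMO of partner A at B3LYP-D3(BJ)/def2-SVP, 5.9 eV, is larger than the gap from the HOMO of partner A to the LUMO of partner B at B3LYP-D3(BJ)/def2-SVP, 4.9 eV.

Attention then turns to the saddle point itself. In the optimised structure the reacting atoms form a ring of six atoms, and the arrangement is endo, with the trifluoroacetyl group as the reference group, and s-cis at the carbonyl group on C2. Of the two forming bonds, the bond to C2 comes out with a C3-C2 distance of 2.44 Å at the transition state. The forecast of 2.12 Å for C3-C2 turned out 0.32 Å too short. The bond to C7 comes out with a C4-C7 distance of 2.07 Å. The forecast of 2.70 Å for C4-C7 turned out 0.63 Å too long. The finished ring has a C3-C2 distance of 1.55 Å at the product end of the path and a C4-C7 distance of 1.56 Å.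

For the electronic side of the step, the charges are IAO charges and the bond orders are of Wiberg's kind, in the IAO basis, at B3LYP-D3(BJ)/def2-SVP. The saddle point has C3-C2 with a bond order of 0.27 at the transition state and C4-C7 with a bond order of 0.46. Within partner A the same structure has C3-C6 with a bond order of 1.53, C9-C4 with a bond order of 1.40 and C6-C9 with a bond order of 1.36. The drawn double bond of partner B appears as C2-C7 with a bond order of 1.34.

The charges are best read in pairs, one atom at a time. One methylene end of partner A has a charge of -0.26 e on C3 at the reactant end of the path beside a charge of -0.24 e on C3 at the transition state, and the other has a charge of -0.26 e on C4 at the reactant end of the path beside a charge of -0.25 e on C4 at the transition state. The carbon of partner B that bears the carbonyl group has a charge of -0.25 e on C2 at the reactant end of the path beside a charge of -0.20 e on C2 at the transition state. The carbon of partner B that bears the methyl groups has a charge of 0.13 e on C7 at the reactant end of the path beside a charge of 0.08 e on C7 at the transition state. Between the two molecules, partner A has given up 0.08 e of charge at the transition state, and partner B has taken up 0.08 e of charge at the transition state.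

What remains is the character of the path and the position of the saddle point on it. Along the path the bonds change in one stage. C3-C2 has made 28% of its change in bond order at the transition state, and C4-C7 has made 47% of its change in bond order. The two forming bonds have made 37% of their change in bond order on average, and the calculation assigns the step a synchronicity of 0.75 at the transition state. The blind forecast that the transition state would be early holds: the transition state is early.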